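The bonds to be made and broken are named by the atom labels of the reaction as drawn, `Fc1cccc([C:3]#[N+:1][O-:9])c1.COC(=O)[C:7]#[C:4]C(F)(F)F>>COC(=O)[c:7]1[c:3](-c2cccc(F)c2)[n:1][o:9][c:4]1C(F)(F)F`.

The step drawn here, read from left to right, is a 1,3-dipolar cycloaddition of a nitrile oxide to an alkyne.

One reactant, `[O-:9][N+:1]#[C:3]c1cccc(F)c1`, is the nitrile oxide. In it, C3 is triple-bonded to N1, N1 carries a formal positive charge, and O9, single-bonded to N1, carries a formal negative charge. C3 also bears a phenyl ring, and that ring has a fluorine meta to the point of attachment. The other reactant, `COC(=O)[C:7]#[C:4]C(F)(F)F`, is the alkyne, with C7 triple-bonded to C4. C7 bears a methyl ester group through its carbonyl carbon, C4 bears a trifluoromethyl group, and neither of the two alkyne carbons carries a hydrogen.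

Two bonds form. C3-C7 joins the nitrile oxide carbon to the alkyne carbon that bears the ester group, and O9-C4 joins the oxygen to the alkyne carbon that bears the trifluoromethyl group. No bond breaks outright in the drawing. C3-N1, triple in the reactant, is drawn as a double bond in the product, and C7-C4, also triple in its reactant, is drawn as a double bond there too. The product, `COC(=O)[c:7]1[c:3](-c2cccc(F)c2)[n:1][o:9][c:4]1C(F)(F)F`, is an isoxazole, a five-membered ring made up of C7, C3, N1, O9 and C4, and it carries no formal charge on N1 or O9.

Nothing was optimised in a solvent model: the gas-phase geometries are kept, and the energy in such a model is computed on them as they are; barriers are heights above the separated molecules; all barriers rest on electronic energies from B3LYP-D3(BJ)/def2-SVP.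

This step's barrier is 4.2 kcal/mol in the gas phase and 5.1 kcal/mol in a conductor-like polarizable continuum model of acetonitrile: the change of medium shifts the barrier by +0.9 kcal/mol.

Looking at all 285 counted steps of this class, the shifts centre on a median of +2.0 kcal/mol, with eight of ten inside +1.1 kcal/mol to +2.9 kcal/mol; this step is one of the counted; it lies below that span.

Turning to a further step of this class, the class's rule gives that step's barrier in the conductor-like model of acetonitrile as the one in the gas phase plus 2.0 kcal/mol, in most cases within 0.9 kcal/mol, the farthest that the span runs from its median; no error of a continuum model is in that margin, only the spread of the shift.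

This step's barrier by the rule is 4.2 kcal/mol plus 2.0 kcal/mol, which is 6.2 kcal/mol; the calculation in the conductor-like model of acetonitrile gives 5.1 kcal/mol, a distance of 1.1 kcal/mol, outside the margin; the barrier in the gas phase, left as it is, lies 0.9 kcal/mol from the value computed in the conductor-like model of acetonitrile: nearer than the rule's estimate.

How often such an estimate holds was counted on some computed cases of the class; for further cases it may hold less often.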